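Let us begin with what is drawn on the board: `O=c1o[cH:1][c:9](-c2ccccc2)[cH:2][cH:4]1.FC(F)[C:5]#[CH:7]>>O=C1O[C@@H:1]2[C:9](c3ccccc3)=[CH:2][C@H:4]1[C:5](C(F)F)=[CH:7]2`. The ring of `O=c1[cH:4][cH:2][c:9](-c2ccccc2)[cH:1]o1` carries its phenyl group on C9, and C9 stands between C1 and C2. C1 is bonded to the ring oxygen, and C4 is bonded to the carbonyl carbon. In the partner, `[CH:7]#[C:5]C(F)F`, C5 and C7 share the triple bond. C7 carries hydrogen, and C5 carries the difluoromethyl group.

We change one thing: that group becomes the trifluoromethyl group of `[CH:7]#[C:5]C(F)(F)F`. The varied group therefore stands directly on a reacting atom. Two bonds form, C4-C5 and C1-C7. The drawn product, `O=C1O[C@H:1]2[CH:7]=[C:5](C(F)F)[C@@H:4]1[CH:2]=[C:9]2c1ccccc1`, has a double bond between C5 and C7 and another between C2 and C9.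

What should a third fluorine do? The forecaster reasoned that the comparison would come down to how strongly the group on C5 pulls electron density out of the triple bond. The forecaster reasoned that a third fluorine would lower the empty orbital of the alkyne and would strengthen its interaction with the filled orbital of the pyrone. It expected the size of the two groups to matter little. The forecaster expected the trifluoromethyl member to have the lower barrier. It also expected the gap to stay limited because one extra fluorine should change the acceptor strength of the alkyne only incrementally.

Energies are given in electronic energy at ωB97M-V/def2-TZVP//B3LYP-D3(BJ)/def2-SVP in the gas phase, unless something else is named, and a barrier is counted from the separated molecules. The blind forecast that the trifluoromethyl member would have the lower barrier does not hold: the barrier in electronic energy above the separated molecules at ωB97M-V/def2-TZVP//B3LYP-D3(BJ)/def2-SVP in the gas phase for the difluoromethyl member, 18.2 kcal/mol, is lower than that for the trifluoromethyl member, 19.4 kcal/mol. On the size of the difference, the blind forecast of 1.5 kcal/mol for the gap by which the trifluoromethyl member would lie below the other, both barriers taken in electronic energy above the separated molecules at ωB97M-V/def2-TZVP//B3LYP-D3(BJ)/def2-SVP in the gas phase, came out 2.7 kcal/mol too large. Set side by side in the calculation, the barrier in electronic energy above the separated molecules at ωB97M-V/def2-TZVP//B3LYP-D3(BJ)/def2-SVP in the gas phase of the difluoromethyl member lies 1.2 kcal/mol below that of the trifluoromethyl member.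

Now we look at the two transition states. The varied group stands on C5. Our next question is the new bond at that carbon, C4-C5, and then the other new bond, C1-C7. The bond orders are of Wiberg's kind, in the IAO basis, at B3LYP-D3(BJ)/def2-SVP. Across the pair, the two members are about the same in the C4-C5 distance, the mean share of their change in bond order that the two forming bonds have made and the synchronicity, all at the transition state.

We write up both new bonds for each member. C4-C5 at the transition state of the trifluoromethyl member, 2.32 Å, is longer than C1-C7, 2.19 Å, and C4-C5 at the transition state of the difluoromethyl member, 2.34 Å, is longer than C1-C7, 2.15 Å. We stay with C1-C7 and read it across the pair. C1-C7 at the transition state of the trifluoromethyl member, 2.19 Å, is longer than that bond at the transition state of the difluoromethyl member, 2.15 Å. As for the place on the path, the transition state is early in both members.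

Where does the step end? In the calculation, the reaction energy in electronic energy between the separate, relaxed molecules of the two sides at ωB97M-V/def2-TZVP//B3LYP-D3(BJ)/def2-SVP in the gas phase for the trifluoromethyl member, -47.9 kcal/mol, is lower than that for the difluoromethyl member, -46.2 kcal/mol. We finish on the barriers once more, and the barrier in electronic energy above the separated molecules at B3LYP-D3(BJ)/def2-SVP in the gas phase for the trifluoromethyl member, 14.9 kcal/mol, and that for the difluoromethyl member, 14.0 kcal/mol, are about the same.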